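`C[Se:3]c1cccc(C#N)c1.C1CC1[C:8](=[O:1])[O:4][OH:5]`

The selenium atom Se3 carries a methyl group and a benzene ring with a cyano group on it. The peracid has a cyclopropane ring on its carbonyl carbon C8, and C8 bears the doubly bonded O1 and a peroxy chain that runs through O4 to O5 and ends in H5. The step as drawn is `C[Se:3]c1cccc(C#N)c1.C1CC1[C:8](=[O:1])[O:4][OH:5]>>C[Se@:3](c1cccc(C#N)c1)=[O:5].C1CC1[C:8]([OH:1])=[O:4]`. As drawn, from left to right, this step is an oxidation of a selenide to the selenoxide by a peracid.

Reading the two sides, Se3-O5 forms and O5-O4 breaks. O5-H5 breaks as well, and H5-O1 forms, so the hydrogen ends up on the other oxygen of the acid. O4-C8 rises to a double bond and C8-O1 drops to a single bond.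

The saddle point and the minima on both sides of it were optimised at B3LYP-D3(BJ)/def2-SVP; the other levels here are single points on those structures. Unless something else is named, an energy here is an electronic energy at B3LYP-D3(BJ)/def2-SVP in the gas phase and a barrier is counted from the complex of the two partners. What does the barrier of this step come to at each level? How large is the reaction energy at each? And by how much, and in which direction, does each single point stand apart from the level of the geometry?

Barriers come next: the barrier in electronic energy above the complex of the two partners in the gas phase, always with the saddle point and the minima on both sides as optimised at B3LYP-D3(BJ)/def2-SVP, comes to 15.3 kcal/mol at B3LYP-D3(BJ)/def2-SVP, 9.7 kcal/mol at B3LYP/def2-SVP and 13.2 kcal/mol at B3LYP-D3(BJ)/def2-TZVP.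

Now the two ends of the path. The calculation arrives at a -31.5 kcal/mol reaction energy between the minima at the two ends of the path, in electronic energy at B3LYP-D3(BJ)/def2-SVP in the gas phase. Then comes a -33.5 kcal/mol reaction energy between the minima at the two ends of the path, in electronic energy at B3LYP/def2-SVP//B3LYP-D3(BJ)/def2-SVP in the gas phase. The last entry in this series is a -36.6 kcal/mol reaction energy between the minima at the two ends of the path, in electronic energy at B3LYP-D3(BJ)/def2-TZVP//B3LYP-D3(BJ)/def2-SVP in the gas phase.

Back to the barrier, taking the single points in the same order as before. With B3LYP-D3(BJ)/def2-SVP as the reference, B3LYP/def2-SVP//B3LYP-D3(BJ)/def2-SVP gives a barrier, counted from the complex of the two partners, that is 5.6 kcal/mol lower, in electronic energy in the gas phase. For the remaining level, with B3LYP-D3(BJ)/def2-SVP as the reference, B3LYP-D3(BJ)/def2-TZVP//B3LYP-D3(BJ)/def2-SVP gives a barrier, counted from the complex of the two partners, that is 2.1 kcal/mol lower, in electronic energy in the gas phase.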